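Student: How high is the barrier of this rearrangement, and what does that number depend on?

Tutor: Start with the drawing, `OC/[CH:5]=[CH:6]/[CH2:1][O:4][CH:8]=[CH2:7]>>OC[C@@H:5]([CH2:7][CH:8]=[O:4])[CH:6]=[CH2:1]`. O4 links the allylic carbon C1 to the vinyl group made of C8 and C7. C5 carries a hydroxymethyl group and is joined to C6 by a double bond. In the product C7-C5 forms and O4-C1 breaks. C8-O4 rises to a double bond and becomes the aldehyde, C1-C6 rises to a double bond and becomes the terminal alkene, while C7-C8 drops to a single bond and C6-C5 drops to a single bond. At the transition state the reacting atoms form a ring of six atoms in the boat shape.

From the structures alone, the forecaster reasoned that a boat arrangement should cost somewhat above the chair of the unsubstituted parent. It thought that the hydroxymethyl group would have only a small electronic effect. The forecaster mistakenly assumed that a weak contact between the hydroxyl group and the ether oxygen, which the E double bond in fact holds too far apart, would deepen the reactant well, and it expected this to push the barrier up slightly. For the reaction energy, the forecaster argued that trading a carbon-oxygen single bond and a carbon-carbon pi bond for a carbon-carbon single bond and a carbon-oxygen pi bond should be strongly favourable, and it expected the loss of that supposed contact to take a bit away.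

Now a convention for the energies: unless something else is named, an energy here is an electronic energy at ωB97M-V/def2-TZVP on geometries from B3LYP-D3(BJ)/def2-SVP in the gas phase, and a barrier is counted from the reactant at its lowest located minimum. With that settled, the calculation finds a barrier in electronic energy above the reactant at its lowest located minimum at ωB97M-V/def2-TZVP//B3LYP-D3(BJ)/def2-SVP in the gas phase that comes to 37.1 kcal/mol. The blind forecast of 35.0 kcal/mol for the barrier in electronic energy above the reactant at its lowest located minimum at ωB97M-V/def2-TZVP//B3LYP-D3(BJ)/def2-SVP in the gas phase came out 2.1 kcal/mol too low. For the energy change across the step, the blind forecast of -17.0 kcal/mol for the reaction energy in electronic energy between the separate, relaxed molecules of the two sides at ωB97M-V/def2-TZVP//B3LYP-D3(BJ)/def2-SVP in the gas phase came out 0.4 kcal/mol too low, which counts as a hit.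

The starting point of the count is one choice. Following the path back from the saddle point leads to a barrier in electronic energy above the minimum at the reactant end of the path at ωB97M-V/def2-TZVP//B3LYP-D3(BJ)/def2-SVP in the gas phase that comes to 36.3 kcal/mol.

The level is another choice, on unchanged geometries: the barrier in electronic energy above the reactant at its lowest located minimum in the gas phase, always with the saddle point and the minima on both sides as optimised at B3LYP-D3(BJ)/def2-SVP, comes to 30.9 kcal/mol at B3LYP-D3(BJ)/def2-SVP, 32.8 kcal/mol at B3LYP/6-31G(d), 38.8 kcal/mol at M06-2X/def2-TZVP, 36.9 kcal/mol at ωB97X-D/def2-TZVP and 37.1 kcal/mol at ωB97M-V/def2-TZVP. Measured as shifts, set against B3LYP-D3(BJ)/def2-SVP, B3LYP/6-31G(d)//B3LYP-D3(BJ)/def2-SVP raises the barrier, counted from the reactant at its lowest located minimum, by 1.9 kcal/mol, both in electronic energy in the gas phase. Next, set against B3LYP-D3(BJ)/def2-SVP, ωB97X-D/def2-TZVP//B3LYP-D3(BJ)/def2-SVP raises the barrier, counted from the reactant at its lowest located minimum, by 6.0 kcal/mol, both in electronic energy in the gas phase, and set against B3LYP-D3(BJ)/def2-SVP, M06-2X/def2-TZVP//B3LYP-D3(BJ)/def2-SVP raises the barrier, counted from the reactant at its lowest located minimum, by 7.9 kcal/mol, both in electronic energy in the gas phase.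

The medium comes at the end. Going from the gas phase to the SMD (solvation model based on density) continuum model of toluene at B3LYP-D3(BJ)/def2-SVP, in electronic energy, moves the barrier, counted from the reactant at its lowest located minimum, by 0.7 kcal/mol, which counts as about the same. For the polar solvent, going from the gas phase to the SMD (solvation model based on density) continuum model of acetonitrile at B3LYP-D3(BJ)/def2-SVP, in electronic energy, lowers the barrier, counted from the reactant at its lowest located minimum, by 1.3 kcal/mol.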